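`C[C@:3](C(F)(F)F)([CH3:7])[O:8][CH:2]=[O:9]`

C3 bears four groups: a methyl group, a trifluoromethyl group, the methyl carbon C7 with its hydrogen H7, and the oxygen O8. O8 links C3 to C2 of a formate group, and C2 carries a double bond to O9. The step as drawn is `C[C@:3](C(F)(F)F)([CH3:7])[O:8][CH:2]=[O:9]>>C[C:3](C(F)(F)F)=[CH2:7].[O:8]=[CH:2][OH:9]`.

The step drawn here, read from left to right, is an ester pyrolysis (syn elimination of an acid from a carboxylic or carbonic ester).

Which bonds change? H7-O9 forms, H7-C7 breaks and C3-O8 breaks. C7-C3 rises to a double bond, O8-C2 rises to a double bond, and C2-O9 drops to a single bond. At the transition state the reacting atoms form a ring of six atoms.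

What barrier might this step have? The forecaster reasoned that positive charge would build at C3 as C3-O8 lengthened. Branching at C3 should ease that charge and nudge the barrier down. The forecaster thought the trifluoromethyl group would oppose that charge and push the barrier back up. It expected no special help in the removal of H7 from the plain methyl carbon C7.

And the energy of the products? The forecaster reasoned that trading a carbon-oxygen sigma bond and a carbon-hydrogen bond for a carbon-carbon pi bond and an oxygen-hydrogen bond would leave the products above the reactant in electronic energy. It expected the trifluoromethyl group to weaken the product alkene somewhat.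

For all energies here, the level is ωB97M-V/def2-TZVP//B3LYP-D3(BJ)/def2-SVP in the gas phase and the energies are given in electronic energy, unless something else is named; a barrier is counted from the reactant at its lowest located minimum. The calculation finds a barrier of 50.8 kcal/mol in electronic energy above the reactant at its lowest located minimum at ωB97M-V/def2-TZVP//B3LYP-D3(BJ)/def2-SVP in the gas phase. The blind forecast of 44.0 kcal/mol for the barrier in electronic energy above the reactant at its lowest located minimum at ωB97M-V/def2-TZVP//B3LYP-D3(BJ)/def2-SVP in the gas phase lies 6.8 kcal/mol under the calculated value.

From where else can the climb be counted? The minimum at the reactant end of the path is a starting point of its own, and it carries a barrier of 48.3 kcal/mol in electronic energy above the minimum at the reactant end of the path at ωB97M-V/def2-TZVP//B3LYP-D3(BJ)/def2-SVP in the gas phase.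

How does the number depend on the level? With the saddle point and the minima on both sides kept as optimised at B3LYP-D3(BJ)/def2-SVP, the barrier in electronic energy above the reactant at its lowest located minimum in the gas phase comes to 45.7 kcal/mol at B3LYP-D3(BJ)/def2-SVP, 50.1 kcal/mol at ωB97X-D/6-311+G(d,p), 50.9 kcal/mol at ωB97X-D/def2-SVP and 50.8 kcal/mol at ωB97M-V/def2-TZVP. One comparison starts from the level of the geometries: in electronic energy in the gas phase, the change from B3LYP-D3(BJ)/def2-SVP to ωB97X-D/def2-SVP//B3LYP-D3(BJ)/def2-SVP raises the barrier, counted from the reactant at its lowest located minimum, by 5.2 kcal/mol. Another comparison has that start too: in electronic energy in the gas phase, the change from B3LYP-D3(BJ)/def2-SVP to ωB97X-D/6-311+G(d,p)//B3LYP-D3(BJ)/def2-SVP raises the barrier, counted from the reactant at its lowest located minimum, by 4.4 kcal/mol.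

Where does the step lead? The step has a reaction energy in electronic energy between the separate, relaxed molecules of the two sides at ωB97M-V/def2-TZVP//B3LYP-D3(BJ)/def2-SVP in the gas phase that comes to 17.5 kcal/mol. The blind forecast of 10.0 kcal/mol for the reaction energy in electronic energy between the separate, relaxed molecules of the two sides at ωB97M-V/def2-TZVP//B3LYP-D3(BJ)/def2-SVP in the gas phase lies 7.5 kcal/mol under the calculated value. The path has a reaction energy in electronic energy between the minima at the two ends of the path at ωB97M-V/def2-TZVP//B3LYP-D3(BJ)/def2-SVP in the gas phase that comes to 10.6 kcal/mol. It also has a reaction energy in electronic energy between the minima at the two ends of the path at B3LYP-D3(BJ)/def2-SVP in the gas phase that comes to 10.6 kcal/mol.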